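On seeing the two structures, the forecaster thought of a ring-closing addition in which the five-membered ring would supply four carbons and the alkene would supply two. Partner A is `Br[c:2]1[cH:5][cH:9][cH:6]o1`, which bears C2, C5, C6 and C9, and partner B is `O=C/[CH:4]=[CH:1]/C(F)(F)F`, which bears C1 and C4. As drawn, two new bonds appear in the product: C2-C1 forms, and C6-C4 forms. C2 carries the bromine, C1 carries the trifluoromethyl group, and C4 carries the aldehyde group. In the product an oxygen bridges C2 and C6, C5-C9 rises to a double bond, and C1-C4, C2-C5 and C6-C9 drop to single bonds.

The forecaster reasoned that the aldehyde and the trifluoromethyl group would both pull electrons out of the alkene, so that the five-membered ring would be the partner that supplies them. It reasoned that C1 should be the end of the alkene that accepts electrons more readily, since negative charge growing on C4 could spread onto the carbonyl oxygen. The forecaster argued that the lone pairs of the bromine could support positive charge on C2, and mistakenly took this to mean that joining C2 to C1 should make electronic sense (bonding at C2 would put the positive charge on C5, C6 and the ring oxygen, not on C2). From this the forecaster expected C2-C1 to be the shorter of the two forming bonds at the saddle point, and it expected C6-C4 to be the longer one. For the height of the climb, the forecaster reasoned that the five-membered ring would have to give up its cyclic stabilisation, and it judged that two acceptor groups on the alkene should keep the cost within reach. As to position, the forecaster pictured a transition state about midway between the two sides, with both new bonds expected to be engaged yet still stretched.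

Now to what the calculation gives, starting with the geometry. The reacting atoms form a ring of six atoms at the saddle point, in the exo arrangement, and the vibration that carries the system across is a single imaginary frequency of 478i cm-1. The optimised structure has C2-C1 at 2.02 Å at the transition state. The forecast of 2.15 Å for C2-C1 is 0.13 Å longer than the calculated value and counts as a hit. The other new bond is found as C6-C4 at 2.27 Å. For this second distance, the forecast of 2.35 Å for C6-C4 is 0.08 Å longer than the calculated value and counts as a hit.

How far along are the two bonds in terms of bonding? A word on definitions comes in here: the bond orders are of Wiberg's kind, in the IAO basis and the charges are IAO charges, at B3LYP-D3(BJ)/def2-SVP. By that count, C2-C1 has made 52% of its change in bond order at the transition state, and C6-C4 has made 36% of its change in bond order. Averaged over the pair, the two forming bonds have made 44% of their change in bond order on average. On the question of where the saddle point lies along the way, the blind forecast that the transition state would be central holds: the transition state is central.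

The flow of electrons between the two molecules can be read from the charges as well: partner A has given up 0.20 e of charge at the transition state.

That leaves the energy. The convention is this: barriers are counted from the separated molecules; unless something else is named they are given in electronic energy, in the gas phase, at ωB97M-V/def2-TZVP//B3LYP-D3(BJ)/def2-SVP. The product side comes out with a reaction energy of -16.9 kcal/mol in electronic energy between the separate, relaxed molecules of the two sides at ωB97M-V/def2-TZVP//B3LYP-D3(BJ)/def2-SVP in the gas phase. To reach the saddle point the two molecules need a barrier of 15.9 kcal/mol in electronic energy above the separated molecules at ωB97M-V/def2-TZVP//B3LYP-D3(BJ)/def2-SVP in the gas phase. The blind forecast of 19.0 kcal/mol for the barrier in electronic energy above the separated molecules at ωB97M-V/def2-TZVP//B3LYP-D3(BJ)/def2-SVP in the gas phase lies 3.1 kcal/mol over the calculated value.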